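How do I read two reactions that have no molecule in common side by side?

Begin with the drawings, and keep both in front of you. The first reaction is `[H]/[N:11]=[CH:14]/C.O[CH2:12][CH:1]1N[CH2:3]1>>C[CH:14]([NH2:11])[CH2:3]N/[CH:1]=[CH:12]\O`, and the second reaction is `C[C:10](O)=[O:8].C=[C:7]=[CH:13]C>>C=[C:7]1[C:10](C)(O)[O:8][CH:13]1C`. Everything I say for now comes from reading those two lines, atom by atom; the calculation joins in once the structures are clear.

Take the first reaction and ask what goes in. Two molecules stand on the left. One is a small imine: C14 and N11 share a double bond, C14 carries a methyl group and a hydrogen, and N11 carries a hydrogen. The other is an aziridine, a three-membered ring made of C1, C3 and a nitrogen that bears a hydrogen. C3 is the ring's methylene carbon. C1 carries a hydrogen and a hydroxymethyl side chain. The carbon of that side chain is C12, which bears the hydroxyl group and two hydrogens, and one of these two is named H12.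

Now read across the arrow. One open chain stands on the right, and no ring is left anywhere in it. Walk along it from the methyl end: the methyl group sits on C14, C14 is joined to N11 and to C3, C3 is joined to the old ring nitrogen, that nitrogen is joined to C1, and C1 is double-bonded to C12, which still bears its hydroxyl group. N11 has become an amino group, and one of its two hydrogens is the former H12.

Two bonds form: C14-C3 forms and ties the two molecules to each other, and N11-H12 forms and puts the travelling hydrogen on nitrogen. Two bonds break: C3-C1 breaks, which opens the three-membered ring, and C12-H12 breaks, which takes that hydrogen off the side chain. The ring nitrogen keeps its bonds to both C1 and C3, so it ends up in the middle of the chain. C12-C1 rises to a double bond, and C14-N11 drops to a single bond. Follow the reacting atoms round and they close on themselves: C14, C3, C1, C12, H12 and N11 form a ring of six atoms at the saddle point. At the end there is a new carbon-carbon link between the partners, an amino group and an enol, a hydroxyl group on a carbon-carbon double bond; the imine double bond and the three-membered ring are gone.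

Each barrier is counted from the separated molecules; all stand at ωB97M-V/def2-TZVP on geometries from B3LYP-D3(BJ)/def2-SVP in the gas phase. Temperature 298.15 K; zero-point and thermal terms from a frequency calculation at B3LYP-D3(BJ)/def2-SVP. For the first reaction, in kcal/mol: 65.0 in electronic energy, 63.3 with zero-point energy, 62.8 as an enthalpy, 75.4 as a free energy (harmonic, 1 atm), 73.7 as a free energy (low modes after Grimme, 1 M).

A different pair of molecules goes into the second reaction: acetic acid and an allene. In the acid, C10 is the carboxyl carbon, and it carries a methyl group, a hydroxyl group and a double bond to O8. The allene is a chain of four carbons: a methylene end is double-bonded to C7, C7 is double-bonded to C13, and C13 carries a hydrogen and a methyl group.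

One molecule stands across the arrow, and it contains a four-membered ring. Go round the ring: C7 is bonded to C10, C10 to O8, O8 to C13, and C13 back to C7. The ring counts three carbons and one oxygen. C10 bears the acid's methyl and hydroxyl groups besides its two ring bonds, C13 keeps its methyl group and its hydrogen, and C7 keeps its double bond to the methylene end, now outside the ring.

Two bonds form: C10-C7 forms and O8-C13 forms, and no bond breaks as drawn. C13-C7 drops to a single bond, and C10-O8 drops to a single bond. The reacting atoms C10, C7, C13 and O8 form a ring of four atoms at the saddle point. Every hydrogen stays on its own atom from start to end. At the end there is a four-membered ring with an oxygen in it and a carbon bearing two oxygens; the carboxyl double bond is gone, and one of the allene's two double bonds with it.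

The second reaction's barrier in kcal/mol: electronic energy 60.4; with zero-point energy 60.8; enthalpy 60.1; free energy (harmonic, 1 atm) 73.6; free energy (low modes after Grimme, 1 M) 71.8.

Put the two drawings next to each other now. In both, a new bond between two carbons ties the partners to each other, and a double bond from carbon to a heteroatom ends up single: carbon to nitrogen in the first reaction, carbon to oxygen in the second. The first reaction opens a ring and ends as a chain, while the second reaction starts from two open molecules and closes a ring. Two bonds break in the first reaction and none in the second. A hydrogen travels from carbon to nitrogen in the first reaction, and in the second reaction no hydrogen travels at all. The heavy atoms differ too: the first reaction brings carbon, nitrogen and oxygen, the second reaction carbon and oxygen. In each drawing two molecules stand on the left of the arrow and one on the right.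

Moving the standard state from 1 atm to 1 M lowers both free-energy barriers by 1.9 kcal/mol at 298.15 K (RT ln 24.46): in each reaction two molecules become one saddle point. The low modes' treatment after Grimme moves the first reaction's barrier by about +0.1 and the second's by about +0.1 kcal/mol in the last step, apart from the standard state.

With both drawings in view, in the first reaction a hydrogen is among the atoms whose bonds form or break, in the second reaction none is; both start from two molecules and end as one; the two are paired because their electronic barriers lie within 5.0 kcal/mol, their heavy atoms within three, they share no molecule and are not of one class. The first reaction's barrier is the higher in both: by 4.6 kcal/mol in electronic energy and by 1.9 kcal/mol in free energy (low modes after Grimme, 1 M), a gap narrower by 2.7 kcal/mol. Zero-point energy changes the first reaction's barrier less the second's by -2.1, the step to enthalpy by +0.2, the step to free energy by -0.9 and the last step by +0.1 kcal/mol: -2.7 kcal/mol in all, from +4.6 kcal/mol in electronic energy to +1.9 kcal/mol in free energy (low modes after Grimme, 1 M); a plus raises the first reaction's barrier against the second's. The largest of the four parts is that of zero-point energy; that step leads in 57 of every 100 pairs of this kind (a hydrogen at the changing bonds in one reaction alone; both from two molecules to one) drawn as this one is, computed alike, in which one step leads at all. Zero-point energy shifts the first reaction's barrier by -1.7 and the second reaction's by +0.4 kcal/mol; 2.1 kcal/mol lies between the two steps, and the lower one is the first reaction's.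

C12-H12 sits on the hydroxymethyl side chain that hangs on C1 of the aziridine ring as drawn. The first reaction has twelve modes above 2,500 cm-1 in the two separate molecules and eleven at the saddle point; the second has ten and ten; in both the first count equals the number of bonds to hydrogen atoms; C12-H12, the one bond to hydrogen that breaks in the first reaction, stands beside one such mode that is missing at its saddle point; the second reaction has no bond to hydrogen that breaks and keeps every such mode. Across the bonds to hydrogen and everything else in the two drawings, of the two zero-point steps the modes above 2,500 cm-1 give -3.8 in the first reaction and 0.0 kcal/mol in the second, 3.8 kcal/mol apart, the lower in the first reaction; all other modes together give +2.1 in the first and +0.4 kcal/mol in the second. For our pair, the imine and the aziridine beside the acid and the allene, as in 67 of 100 pairs of this kind, the reaction with a hydrogen among the atoms whose bonds form or break has the lower zero-point step; this share is counted over all pairs of the kind, and asks only which zero-point step is the lower. The modes above 2,500 cm-1 are the stretches of the bonds to hydrogen; in the first reaction the hydrogen whose bond breaks has no such stretch at the saddle point, and that stretch's zero-point energy comes off the barrier; the modes above 2,500 cm-1 put 3.8 kcal/mol between the two zero-point steps, and all other modes together take back 1.7 kcal/mol of it.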